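`Brc1ccc(/[CH:1]=[CH:9]\[CH2:2][O:6][C:5]#[N:3])cc1>>Brc1ccc([C@@H:1]([N:3]=[C:5]=[O:6])[CH:9]=[CH2:2])cc1`

`CC(C)O/[CH:1]=[CH:9]\[CH2:2][O:6][C:5]#[N:3]>>CC(C)O[C@@H:1]([CH:9]=[CH2:2])[N:3]=[C:5]=[O:6]`

The pair shown is made of two reactions of a single class: from left to right as drawn, a [3,3]-sigmatropic rearrangement of an allylic cyanate or thiocyanate to an isocyanate or isothiocyanate each time.

The two reactions differ in one group, and it sits on C1: the 4-bromophenyl member has an aromatic ring there, joined through a ring carbon with the bromine para to that carbon, and the isopropoxy member has an isopropoxy group, joined through its oxygen. The left-hand side of each reaction is an open three-carbon chain of C1, C9 and the methylene carbon C2, with O6 on C2 and a cyano group of C5 and N3 on O6. The right-hand side is an isocyanate, with a vinyl end of C9 and C2 hanging from C1. In both members, N3-C1 is the new bond and O6-C2 is gone. C2-C9 rises to a double bond, and C9-C1 drops to a single bond. C5-O6 is single on the left and double on the right, while N3-C5 is triple on the left and double on the right. On both sides the changed group stands directly on C1, an atom whose bonds change: an alkene carbon on the left, a saturated carbon on the right.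

A reaction energy is, for both members, the difference between the reactant and the product, each at its lowest located minimum, left-hand side subtracted from right-hand side; which member has the lower, that is the more negative, reaction energy is said only for differences above 1.0 kcal/mol; only the level changes; the reaction energies stay electronic and in the gas phase; reactants and products keep the structures optimised at B3LYP-D3(BJ)/def2-SVP, at whichever level their energy is computed.

At B3LYP/def2-SVP the 4-bromophenyl member shows a reaction energy of -27.2 kcal/mol, the isopropoxy member one of -25.0 kcal/mol: a difference of 2.2 kcal/mol, and the 4-bromophenyl member lies lower.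

The 4-bromophenyl member's reaction energy at B3LYP-D3(BJ)/def2-SVP amounts to -27.6 kcal/mol, the isopropoxy member's to -25.0 kcal/mol; the difference comes to 2.6 kcal/mol, and the lower value belongs to the 4-bromophenyl member.

The isopropoxy member's reaction energy less the 4-bromophenyl member's equals the energy of an exchange on paper, in which the isopropoxy member's reaction runs forwards and the 4-bromophenyl member's backwards.

Putting B3LYP-D3(BJ)/def2-SVP in place of B3LYP/def2-SVP shifts the 4-bromophenyl member's reaction energy by -0.4 kcal/mol and the isopropoxy member's by 0.0 kcal/mol: the difference goes from +2.2 kcal/mol to +2.6 kcal/mol, a change of 0.4 kcal/mol.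

For 206 pairs from 148 reactions of the class, 0.7 kcal/mol is the median size of a difference's change, 1.0 kcal/mol that of a reaction energy's shift; in eight pairs out of ten the change is 1.4 kcal/mol or less; a lower member is named at B3LYP/def2-SVP in 144 pairs; at B3LYP-D3(BJ)/def2-SVP that member stays lower in 125, gives way in none, and the call is too close in 19; this pair was itself counted.

For a pair of the class that was not counted, no correction is applied: the difference at B3LYP/def2-SVP is taken over at B3LYP-D3(BJ)/def2-SVP, and eight times out of ten that misses by 1.4 kcal/mol or less; the lower member stays the lower in 125 of 144 pairs that can be ranked; the 0.7 kcal/mol of a difference compares with 1.0 kcal/mol for a reaction energy on its own: larger, though not double; agreement between the two settings is counted; the accuracy of either level is a separate matter.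

The rule, applied to this pair, misses by 0.4 kcal/mol, within the 1.4 kcal/mol allowed; and the 4-bromophenyl member keeps the lower reaction energy from B3LYP/def2-SVP to B3LYP-D3(BJ)/def2-SVP.

How often such an estimate holds was counted on some computed cases of the class; for further cases it may hold less often.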